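Let us read `C[C:4](C)([CH:5]=O)[NH:1][CH:6]=O>>C[C:4](C)=[NH:1].O=[CH:6][CH:5]=O` as drawn. C4 is a quaternary carbon: it carries two methyl groups, the aldehyde carbon C5 and the nitrogen N1. N1 bears one hydrogen and the formyl carbon C6, and both C5 and C6 are carbonyl carbons, each with one hydrogen. On the product side we have the imine `CC(C)=N` and the dialdehyde `O=CC=O`.

What has to change? C4-C5 breaks and N1-C6 breaks, which frees both carbonyl carbons from the part that becomes the imine. C5-C6 forms and joins these two carbons to each other. C4-N1 rises to a double bond. The four reacting atoms, N1, C4, C5 and C6, make a ring of four at the saddle point. The carbonyl oxygens, the methyl groups and every hydrogen keep their places in both drawings.

That leaves us with questions. How close are the two carbonyl carbons at the saddle point, and how stretched are the two bonds that break? The calculation gives 1.83 Å for C5-C6 and 2.29 Å for C4-C5 and 1.60 Å for N1-C6 at the transition state.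

Lengths of different kinds of bond are awkward to set side by side, and bond orders serve us better; by bond order is meant the Wiberg bond order in the IAO basis, by charge the IAO charge, at B3LYP-D3(BJ)/def2-SVP on the data set's geometries. Which of the two breaking bonds has given up its share? On those two, at the transition state, N1-C6 is less advanced than C4-C5. The calculation puts figures on each: C4-C5 stands at 80% of its change in bond order at the transition state, and N1-C6 stands at 41% of its change in bond order. And the new bond between the carbonyl carbons? Here C5-C6 stands at 56% of its change in bond order. What of the bond that turns into the imine double bond? The calculation finds a bond order of 1.24 for C4-N1. Does the saddle point look like one side or the other? Over all three, the three forming and breaking bonds have made 59% of their change in bond order on average, and the transition state is central.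

Now to the energies, and a word on conventions before we write any on the board: barriers are counted from the reactant as the data set optimised it on its own; unless something else is named they are given in electronic energy, in the gas phase, at B3LYP-D3/TZVP. The saddle point and the energies, at B3LYP-D3/TZVP, come from the RGD1 data set, which assigned the saddle point to this reaction with a trained classifier and reports no path followed from it at a DFT level; ours, on the data set's geometries, are the bond orders and charges, at B3LYP-D3(BJ)/def2-SVP.

How high is the climb for two bonds breaking within a ring of four atoms? The calculation gives a barrier of 83.5 kcal/mol in electronic energy at B3LYP-D3/TZVP in the gas phase (above the reactant as the data set optimised it on its own). How do the two sides compare? For that the calculation gives a reaction energy of 37.9 kcal/mol in electronic energy at B3LYP-D3/TZVP in the gas phase (between the molecules of the two sides, each as the data set optimised it on its own). And for the way back, the imine and the dialdehyde recombining, the calculation gives a 45.6 kcal/mol reverse barrier in electronic energy at B3LYP-D3/TZVP in the gas phase (above the separate products, each as the data set optimised it on its own).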